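My first look goes where the forecaster's went. The forecaster pictured the step as a shift of one carbon from one terminus of a three-carbon unit to the other. It reasoned that such a shift should normally be costly, since the migrating carbon would be partly bonded to both termini at once.

Let me fix the structures myself. The reactant is `C=[C:9]1N[CH:8]1[C:4](C)=[C:7]=N`. C9 and C8 share a three-membered ring with a nitrogen. C9 carries an exocyclic methylene group. C8 carries C4. C4 bears a methyl group and is doubly bonded to C7. C7 is doubly bonded to a terminal nitrogen. The product is `[H]/N=[C:7]1\[C:9](=C)N[CH:8]=[C:4]1C`. There the ring has five members: C7, C9, the nitrogen, C8 and C4. So C9-C8 breaks. C7-C9 forms. C7-C4 drops to a single bond. C4-C8 rises to a double bond. The four reacting atoms make a ring of four at the transition state.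

Back to the forecast. The forecaster argued that the small ring should make the old bond cheap to stretch. It thought that the exocyclic methylene group would help C9 carry whatever character develops as its bond to C8 loosens. It reasoned that C7 should be an open and willing target for the new bond. It expected C8 to profit from conjugation with C4. The forecaster judged the product to be much the more stable side. From all this it expected a barrier below that of an ordinary shift of this kind. It expected the old bond to be stretched a good deal and the new bond to be still long. It guessed a central transition state.

Now the geometry. The saddle point shows 1.71 Å for C9-C8 and 2.02 Å for C7-C9 at the transition state. I note the scale I read bonds on: the bond orders are of Wiberg's kind, in the IAO basis and the charges are IAO charges, at B3LYP-D3(BJ)/def2-SVP on the data set's geometries. The breaking bond is C9-C8 with a bond order of 0.60 at the transition state, and the forming one is C7-C9 with a bond order of 0.40. The two bonds of the carbon arm come next: C7-C4 with a bond order of 1.44 and C4-C8 with a bond order of 1.22. On how far each of the main pair has come: C9-C8 has made 38% of its change in bond order, and C7-C9 has made 40% of its change in bond order. As one figure for the pair: on average the two forming and breaking bonds stand at 39% of their change in bond order.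

Now I need energies, and a convention for them: unless something else is named, an energy here is an electronic energy at B3LYP-D3/TZVP in the gas phase, and a barrier is counted from the reactant as the data set optimised it on its own. Bond orders and charges are ours, at B3LYP-D3(BJ)/def2-SVP on the geometries of the RGD1 data set; the energies are that set's own, at B3LYP-D3/TZVP; the set assigned the saddle point to this reaction with a trained classifier, and it reports no path followed from it at a DFT level. The data set lists this step in the opposite direction: the side told here as the reactant is the one that it lists as the product, and the barrier told here is counted from the data set's own energies of the saddle point and of that side.

How high is the climb? The calculation gives a 43.4 kcal/mol barrier in electronic energy at B3LYP-D3/TZVP in the gas phase (above the reactant as the data set optimised it on its own). What separates the two sides? The calculation gives a reaction energy of -52.7 kcal/mol in electronic energy at B3LYP-D3/TZVP in the gas phase (between the molecules of the two sides, each as the data set optimised it on its own). And the way back? It has a 96.1 kcal/mol reverse barrier in electronic energy at B3LYP-D3/TZVP in the gas phase (above the product as the data set optimised it on its own).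

I go through the items one at a time. On the breaking bond: the blind forecast of 2.05 Å for C9-C8 at the transition state was 0.34 Å too long. On the forming bond: the forecast of 2.20 Å for C7-C9 was 0.18 Å too long. On the character of the saddle point: the blind forecast that the transition state would be central does not hold: the saddle point is early. On the barrier: the blind forecast of 28.0 kcal/mol for the barrier in electronic energy at B3LYP-D3/TZVP in the gas phase (above the reactant as the data set optimised it on its own) was 15.4 kcal/mol too low.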